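`Br[c:7]1[n:6][n:2][cH:11][n:9][n:4]1.C[C:1]#[CH:10]>>C[C:1]1=[CH:10][C@H:11]2[N:2]=[N:6][C@:7]1(Br)[N:4]=[N:9]2`

`CCC[c:7]1[n:6][n:2][cH:11][n:9][n:4]1.C[C:1]#[CH:10]>>CCC[C@:7]12[N:6]=[N:2][C@H:11]([N:9]=[N:4]1)[CH:10]=[C:1]2C`

The pair shown is made of two reactions of a single class: each time, from left to right as drawn, a Diels-Alder reaction of an azine with an alkyne.

Both reactions use the same alkyne, with a methyl group on C1 and a hydrogen on C10, and the same kind of six-membered ring: C7, N6, N2, C11, N9 and N4, four nitrogens and two carbons, with a hydrogen on C11. On the left-hand side of each reaction stand these two separate molecules. On the right-hand side stands one bicyclic molecule, in which C7 and C11 are the bridgeheads, joined by three two-atom bridges. Two bonds form, C7-C1 and C11-C10. No bond is lost outright. In the original ring, C7-N4, C7-N6, N9-C11 and N2-C11 each drops to a single bond, while N4-N9 and N6-N2 each rises to a double bond. C1-C10, a triple bond on the left-hand side, is a double bond on the right-hand side. The one group that differs is the substituent on C7: a bromine atom in the bromo member, a propyl chain in the propyl member. On both sides of each reaction it sits directly on C7, one of the atoms whose bonds change.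

The reaction energies compared are electronic ones, from the single level B3LYP-D3(BJ)/def2-SVP; the structures of reactants and products were optimised once, in the gas phase, and both media use them; a reaction energy is, for both members, the difference between the separate, relaxed molecules of the two sides, left-hand side subtracted from right-hand side; which member has the lower, that is the more negative, reaction energy is said only for differences above 1.0 kcal/mol.

Taken in the gas phase, the reaction energy is -39.8 kcal/mol in the bromo member's case and -39.0 kcal/mol in the propyl member's; the two differ by 0.8 kcal/mol: too close to call.

The bromo member has a reaction energy of -36.7 kcal/mol in a conductor-like polarizable continuum model of acetonitrile, the propyl member one of -35.5 kcal/mol; the bromo member's reaction energy is the lower of the two, by 1.2 kcal/mol.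

Subtracting the bromo member's reaction energy from the propyl member's gives the energy of a formal exchange: the propyl member's reaction forwards, the bromo member's backwards.

The bromo member's reaction energy shifts by +3.1 kcal/mol between the gas phase and the conductor-like model of acetonitrile; the propyl member's shifts by +3.5 kcal/mol; the difference between the two changes by 0.4 kcal/mol, from +0.8 kcal/mol to +1.2 kcal/mol.

Within the class (100 counted pairs from 84 reactions), one reaction energy shifts by 3.2 kcal/mol and a pair's difference by 0.4 kcal/mol (median sizes); in eight pairs out of ten the difference changes by 0.7 kcal/mol at most; ranking is possible in the gas phase for 82 pairs: in the conductor-like model of acetonitrile the ranking comes out the same in 74, opposite in none, too close to call in 8; this pair was itself counted for the class.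

In the case of one more pair from this class, carry the difference in the gas phase over unchanged; eight times out of ten the difference in the conductor-like model of acetonitrile lies within 0.7 kcal/mol of that; of the 82 ranked pairs the ranking survives in 74; a difference changes by 0.4 kcal/mol in the median, a reaction energy on its own shifts by 3.2 kcal/mol: at least twice as much; what is measured is the change of medium, not the error of the continuum model.

Carried over unchanged, this pair's difference would be off by 0.4 kcal/mol, within the 0.7 kcal/mol allowed; in the gas phase no lower member can be named, while in the conductor-like model of acetonitrile the bromo member lies lower.

How often such an estimate holds was counted on some computed cases of the class; for further cases it may hold less often.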